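Student: If a paper quotes one barrier for this fragmentation, how much does that number depend on the level at which it was evaluated?

Let us start from the structure, `C=[C:8]([NH2:2])[CH2:3]O[C:6](CC)=[O:5]`. The carbon C8 carries three things: a terminal methylene group through a double bond, the amino nitrogen N2 with its hydrogen H2, and the methylene carbon C3. C3 is linked through an oxygen to the ester carbon C6, which also bears an ethyl group and the carbonyl oxygen O5. The products are `CC[C:6]1([OH:5])O[CH2:3]1` and `C=[C:8]=[NH:2]`.

Reading one side against the other tells which bonds are involved. C3-C8 breaks, and that separates the two fragments. C3-C6 forms, and with the ester oxygen already bridging these two carbons a three-membered ring closes in the product. N2-H2 breaks and O5-H2 forms, so the hydrogen passes from nitrogen to the carbonyl oxygen. C6-O5 drops to a single bond, and C8-N2 rises to a double bond. At the saddle point the reacting atoms form a ring of six atoms.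

The saddle point and the minima on both sides of it were optimised at B3LYP-D3(BJ)/def2-SVP; every other level is a single point on those geometries. What does leaving out the dispersion term do to the barrier? What happens on going to each of the two levels with another functional and basis set?

Before any energy, the convention: energies are given in electronic energy at B3LYP-D3(BJ)/def2-SVP in the gas phase, unless something else is named, and a barrier is counted from the minimum at the reactant end of the path.

We take the shifts one level after another. For the dispersion term, at B3LYP-D3(BJ)/def2-SVP, in electronic energy, the D3(BJ) dispersion term lowers the barrier, counted from the minimum at the reactant end of the path, by 2.0 kcal/mol. Next comes a change of level: going from B3LYP-D3(BJ)/def2-SVP to M06-2X/def2-TZVP//B3LYP-D3(BJ)/def2-SVP, in electronic energy in the gas phase, lowers the barrier, counted from the minimum at the reactant end of the path, by 1.4 kcal/mol. For the remaining level, going from B3LYP-D3(BJ)/def2-SVP to ωB97M-V/def2-TZVP//B3LYP-D3(BJ)/def2-SVP, in electronic energy in the gas phase, raises the barrier, counted from the minimum at the reactant end of the path, by 1.8 kcal/mol.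

Now the barriers themselves, in the same order. The geometry's own level yields a barrier of 96.5 kcal/mol in electronic energy above the minimum at the reactant end of the path at B3LYP-D3(BJ)/def2-SVP in the gas phase. With the dispersion term removed, the calculation finds a barrier of 98.5 kcal/mol in electronic energy above the minimum at the reactant end of the path at B3LYP/def2-SVP//B3LYP-D3(BJ)/def2-SVP in the gas phase. The single points then give a barrier of 95.1 kcal/mol in electronic energy above the minimum at the reactant end of the path at M06-2X/def2-TZVP//B3LYP-D3(BJ)/def2-SVP in the gas phase. For the final level the result is a barrier of 98.3 kcal/mol in electronic energy above the minimum at the reactant end of the path at ωB97M-V/def2-TZVP//B3LYP-D3(BJ)/def2-SVP in the gas phase.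

The reaction energies belong in a paragraph of their own. From reactant minimum to product minimum the computed value is a reaction energy of 60.5 kcal/mol in electronic energy between the minima at the two ends of the path at B3LYP-D3(BJ)/def2-SVP in the gas phase. Leaving the dispersion term aside, one obtains a reaction energy of 59.6 kcal/mol in electronic energy between the minima at the two ends of the path at B3LYP/def2-SVP//B3LYP-D3(BJ)/def2-SVP in the gas phase. The next level has a reaction energy of 54.1 kcal/mol in electronic energy between the minima at the two ends of the path at M06-2X/def2-TZVP//B3LYP-D3(BJ)/def2-SVP in the gas phase. The series closes with a reaction energy of 56.1 kcal/mol in electronic energy between the minima at the two ends of the path at ωB97M-V/def2-TZVP//B3LYP-D3(BJ)/def2-SVP in the gas phase.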